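Look at the groups on and next to the reacting atoms in `N#C[c:3]1[cH:6][cH:1]o[cH:8]1.O=C/[CH:2]=[CH:5]/c1ccco1>>N#C[C:3]1=[CH:6][C@H:1]2O[C@@H:8]1[C@@H:5](c1ccco1)[C@@H:2]2C=O`. In the furan on the left, C1 and C8 are the two ring carbons joined to the oxygen. C8 has the cyano-bearing C3 as its neighbour, and C1 has C6, which carries a hydrogen. In the partner, C2 carries the formyl group and C5 carries a second furan ring.

What must change, then? You can read it off the drawing: C1-C2 and C8-C5 form, two new bonds, and the ring oxygen ends up as a bridge between C1 and C8. C2-C5 drops to a single bond, and C6-C3 rises to a double bond.

The step drawn here, read from left to right, is a Diels-Alder reaction.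

At the saddle point the reacting atoms form a ring of six atoms, and the shape is exo, with the formyl group as the reference, and s-cis. This saddle point and the minima on both sides were optimised at B3LYP-D3(BJ)/def2-SVP in gas phase. Every other level here is a single point on those structures.

So you have two open questions. How high is the barrier at the level of the geometry, and what does each other level give for it?

Energies are given in electronic energy at B3LYP-D3(BJ)/def2-SVP in the gas phase and a barrier is counted from the separated molecules, unless something else is named. For this step the calculation has a barrier of 19.9 kcal/mol at B3LYP-D3(BJ)/def2-SVP in the gas phase, in electronic energy, above the separated molecules. Beside it stands a -1.6 kcal/mol reaction energy at B3LYP-D3(BJ)/def2-SVP in the gas phase, in electronic energy, between the separate, relaxed molecules of the two sides.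

Now take the dispersion term out. What do you get? On those geometries you get a barrier of 31.6 kcal/mol at B3LYP/def2-SVP//B3LYP-D3(BJ)/def2-SVP in the gas phase, in electronic energy, above the separated molecules. For the two sides of the reaction, there is an 8.7 kcal/mol reaction energy at B3LYP/def2-SVP//B3LYP-D3(BJ)/def2-SVP in the gas phase, in electronic energy, between the separate, relaxed molecules of the two sides. At B3LYP-D3(BJ)/def2-SVP, in electronic energy, the D3(BJ) dispersion term lowers the barrier, counted from the separated molecules, by 11.7 kcal/mol.

Next, keep the basis set and the dispersion term, and change the functional. What does PBE0-D3(BJ)/def2-SVP say? On the same geometries it has a barrier of 15.9 kcal/mol at PBE0-D3(BJ)/def2-SVP//B3LYP-D3(BJ)/def2-SVP in the gas phase, in electronic energy, above the separated molecules. With it comes a -10.8 kcal/mol reaction energy at PBE0-D3(BJ)/def2-SVP//B3LYP-D3(BJ)/def2-SVP in the gas phase, in electronic energy, between the separate, relaxed molecules of the two sides. Against the level of the geometry, from B3LYP-D3(BJ)/def2-SVP to PBE0-D3(BJ)/def2-SVP//B3LYP-D3(BJ)/def2-SVP the barrier, counted from the separated molecules, falls by 4.0 kcal/mol; both barriers are in electronic energy in the gas phase.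

The last move keeps that functional and changes the basis set. Here, on those geometries once more, stands a barrier of 19.8 kcal/mol at PBE0-D3(BJ)/def2-TZVP//B3LYP-D3(BJ)/def2-SVP in the gas phase, in electronic energy, above the separated molecules. Alongside it you find a -6.1 kcal/mol reaction energy at PBE0-D3(BJ)/def2-TZVP//B3LYP-D3(BJ)/def2-SVP in the gas phase, in electronic energy, between the separate, relaxed molecules of the two sides. Against the level of the geometry once more, from B3LYP-D3(BJ)/def2-SVP to PBE0-D3(BJ)/def2-TZVP//B3LYP-D3(BJ)/def2-SVP the barrier, counted from the separated molecules, moves by 0.1 kcal/mol: the two values count as about the same; both barriers are in electronic energy in the gas phase.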